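`CC(C)(C)[C:7]([C:5](C)=[CH2:2])=[N+:8]=[N-:3]`

A tert-butyl group sits on C7 and a methyl group on C5 in the reaction as drawn: `CC(C)(C)[C:7]([C:5](C)=[CH2:2])=[N+:8]=[N-:3]>>CC(C)(C)[C:7]1=[C:5](C)[CH2:2][N:3]=[N:8]1`. C2 is a methylene end with two hydrogens. N3 is the terminal nitrogen of the diazo unit, bonded to N8 alone. The step drawn here, read from left to right, is a 1,5-electrocyclisation of a vinyldiazo compound to a 3H-pyrazole.

What, then, is the reactant? In `CC(C)(C)[C:7]([C:5](C)=[CH2:2])=[N+:8]=[N-:3]` the reacting atoms form an open chain that runs C2, C5, C7, N8, N3. C2-C5 is drawn as a double bond and C5-C7 as a single bond, so the alkene part joins the diazo carbon C7 directly. C7-N8 and N8-N3 are both drawn as double bonds, with the formal positive charge on N8 and the formal negative charge on N3.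

Which bonds change on the way to the product? The two ends of the chain are joined: C2-N3 forms, and it is the one new bond of the step. C5-C7 rises to a double bond. C2-C5 drops to a single bond, and C7-N8 drops to a single bond. N8-N3 is drawn as a double bond on both sides of the arrow. No atom enters or leaves, and no hydrogen changes its place: reactant and product are isomers.

What is new in the product? `C[C:5]1=[C:7](C(C)(C)C)[N:8]=[N:3][CH2:2]1` holds a five-membered ring, closed through C2-N3, and every atom in it is formally neutral. In this ring C2 is a methylene group between C5 and N3, the carbon-carbon double bond bears the tert-butyl and methyl groups, and the nitrogen-nitrogen double bond links C7 to C2 through N8 and N3.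

Electronic energies in the gas phase, barriers from the reactant at its lowest located minimum; both levels on geometries from B3LYP-D3(BJ)/def2-SVP. +0.9 kcal/mol: by so much this step's barrier moves from B3LYP-D3(BJ)/def2-SVP, 22.7 kcal/mol, to ωB97M-V/def2-TZVP, 23.6 kcal/mol. The 61 steps of its class computed alike show +0.7 kcal/mol in the median for that change, eight of ten between -0.4 kcal/mol and +1.1 kcal/mol: this step lies inside that span. The barrier at B3LYP-D3(BJ)/def2-SVP with the class's median added came within 1.1 kcal/mol of the barrier at ωB97M-V/def2-TZVP in eight of ten or more of these steps: allow for as much on a next step of the class. On this step itself 22.7 kcal/mol with the median added gives 23.4 kcal/mol, 0.2 kcal/mol from the 23.6 kcal/mol at ωB97M-V/def2-TZVP: within that allowance; taken as it is, the barrier at B3LYP-D3(BJ)/def2-SVP misses that at ωB97M-V/def2-TZVP by 0.9 kcal/mol; this step is itself among the 61 steps counted.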